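What can be read off the drawing before any number is asked for? In `C[CH:7]([NH:5]/[N:1]=[CH:3]/O)[CH3:8]` the carbon C7 carries a hydrogen, two methyl groups, one of them C8, and the nitrogen N5. N5 bears a hydrogen and is joined to N1, and N1 is drawn with a double bond to C3, which carries a hydroxyl group and a hydrogen. In `C[CH-:7]/[NH+:5]=[N:1]\[C@@H:3](O)[CH3:8]` the methyl carbon C8 stands on C3, C7 is drawn with a negative formal charge and N5 with a positive one. Two bonds carry the event as drawn. C8-C3 forms. C7-C8 breaks. The whole step is `C[CH:7]([NH:5]/[N:1]=[CH:3]/O)[CH3:8]>>C[CH-:7]/[NH+:5]=[N:1]\[C@@H:3](O)[CH3:8]`.

What would one guess from that alone? The forecaster reasoned that a methyl group has no lone pair and no pi system with which to bridge the two carbons. It reasoned that the charge-separated product would itself lie high in energy, so the barrier should be very high. The forecaster argued that such an endpoint should give a late transition state. It expected C7-C8 to change before C8-C3, since the charges were thought to require the old bond to stretch. The forecaster pictured no hidden intermediate, so the path would run in one stage.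

What has to be fixed before any energy means anything? The convention: what follows is electronic energy at B3LYP-D3(BJ)/def2-SVP in the gas phase wherever nothing else is named, with each barrier counted from the minimum at the reactant end of the path. And what does a bond order mean here? For the bonds, the bond orders are of Wiberg's kind, in the IAO basis.

Where is the top of the path, and where does the methyl carbon stand between its two partners there? In the calculation, at 54% of the stretch of the path in which the bonds change the electronic energy at B3LYP-D3(BJ)/def2-SVP in the gas phase is 64.1 kcal/mol above the minimum at the reactant end of the path, with C8-C3 at 2.16 Å (bond order 0.45), C7-C8 at 2.31 Å (0.40). How high is that as a barrier? The path's summit corresponds to a barrier in electronic energy above the minimum at the reactant end of the path at B3LYP-D3(BJ)/def2-SVP in the gas phase that comes to 64.1 kcal/mol. On the same geometries a second treatment yields a barrier in electronic energy above the minimum at the reactant end of the path at ωB97M-V/def2-TZVP//B3LYP-D3(BJ)/def2-SVP in the gas phase that comes to 68.0 kcal/mol. As to the height, the blind forecast of 62.0 kcal/mol for the barrier in electronic energy above the minimum at the reactant end of the path at B3LYP-D3(BJ)/def2-SVP in the gas phase lies 2.1 kcal/mol under the calculated value.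

How is that summit placed among the bond changes? The blind forecast that the transition state would be late does not hold: judged by how far the bond changes have come, the transition state is central.

Which of the two bonds moves ahead of the other? Each has its own midpoint to look at: C7-C8 reaches half of its change at 47% of the stretch of the path in which the bonds change, and C8-C3 reaches half of its change at 57% of that stretch. Regarding the sequence, the blind forecast that C7-C8 would change before C8-C3 along the path has the numbers leaning in its favour: they put C7-C8 ahead, though not by enough on every measure for a firm call.

What remains to be checked is the product end, where the thing to look at is the contact of C8 with C3 and what remains between C8 and C7. Near the close, at 98% of the stretch of the path in which the bonds change the electronic energy at B3LYP-D3(BJ)/def2-SVP in the gas phase is 41.6 kcal/mol above the minimum at the reactant end of the path, with C8-C3 at 1.68 Å (bond order 0.91), C7-C8 at 2.59 Å (0.05). On the shape of the path: the blind forecast that the path would run in one stage holds: the path runs in one stage.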